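Study notes on one step; start with the drawing: `CC(=O)[N-:5]/[N+:9](C)=[N:2]/C.COC(=O)[CH:6]=[CH2:8]>>COC(=O)[C@@H:6]1[N:5](C(C)=O)[N:9](C)[N:2](C)[CH2:8]1`. N5 carries the acetyl group and the formal negative charge. N9, the middle nitrogen, carries a methyl group and the formal positive charge, and N2 at the far end carries a methyl group too. On the alkene, C6 bears the methoxycarbonyl group and C8 is the bare methylene end. The new bonds are N2-C8 and N5-C6. The product is a five-membered ring of three nitrogens and two carbons.

The step drawn here, read from left to right, is a 1,3-dipolar cycloaddition of an azimine to an alkene.

The forecaster reasoned that a charge-separated dipole of three heteroatoms would be energetic and would react readily with this alkene. It also expected some attraction between the ester carbonyl and the positive central nitrogen to help. Loss of conjugation between N5 and the acetyl group should add to the cost. For the overall change, the forecaster reasoned that two new carbon-nitrogen sigma bonds would replace one carbon-carbon pi bond and the delocalized nitrogen pi system. It expected the charge separation to be relieved as well. The two nitrogen-nitrogen single bonds of the ring were thought to be weak, but the step should still run strongly downhill.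

Now the climb itself. By convention here, energies are given in electronic energy at ωB97M-V/def2-TZVP//B3LYP-D3(BJ)/def2-SVP in the gas phase, unless something else is named, and a barrier is counted from the separated molecules. The calculation finds a barrier of 7.6 kcal/mol in electronic energy above the separated molecules at ωB97M-V/def2-TZVP//B3LYP-D3(BJ)/def2-SVP in the gas phase. The blind forecast of 11.0 kcal/mol for the barrier in electronic energy above the separated molecules at ωB97M-V/def2-TZVP//B3LYP-D3(BJ)/def2-SVP in the gas phase came out 3.4 kcal/mol too high.

Then the other kinds of energy, one at a time. Zero-point energy is the vibrational energy a molecule keeps even in its lowest state, which the bare electronic energy leaves out. With that term included, the saddle point has a barrier of 9.6 kcal/mol in electronic energy with zero-point energy above the separated molecules at ωB97M-V/def2-TZVP//B3LYP-D3(BJ)/def2-SVP in the gas phase. Enthalpy comes next, with a barrier of 8.8 kcal/mol in enthalpy above the separated molecules at ωB97M-V/def2-TZVP//B3LYP-D3(BJ)/def2-SVP in the gas phase. The free energy brings a barrier of 24.0 kcal/mol in free energy (harmonic, 1 atm) above the separated molecules at ωB97M-V/def2-TZVP//B3LYP-D3(BJ)/def2-SVP in the gas phase. Going from electronic energy to free energy (harmonic, 1 atm) at B3LYP-D3(BJ)/def2-SVP in the gas phase raises the barrier, counted from the separated molecules, by 16.4 kcal/mol. Treating the low modes after Grimme gives a barrier of 24.1 kcal/mol in free energy (low modes after Grimme, 1 atm) above the separated molecules at ωB97M-V/def2-TZVP//B3LYP-D3(BJ)/def2-SVP in the gas phase. The other standard state shows a barrier of 22.1 kcal/mol in free energy (harmonic, 1 M) above the separated molecules at ωB97M-V/def2-TZVP//B3LYP-D3(BJ)/def2-SVP in the gas phase. Its Grimme counterpart is a barrier of 22.2 kcal/mol in free energy (low modes after Grimme, 1 M) above the separated molecules at ωB97M-V/def2-TZVP//B3LYP-D3(BJ)/def2-SVP in the gas phase.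

Last, where the step leads. The path carries a -22.3 kcal/mol reaction energy in electronic energy between the minima at the two ends of the path at B3LYP-D3(BJ)/def2-SVP in the gas phase. The step ends with a -26.8 kcal/mol reaction energy in electronic energy between the minima at the two ends of the path at ωB97M-V/def2-TZVP//B3LYP-D3(BJ)/def2-SVP in the gas phase. The same step also has a -50.2 kcal/mol reaction energy in electronic energy between the separate, relaxed molecules of the two sides at ωB97M-V/def2-TZVP//B3LYP-D3(BJ)/def2-SVP in the gas phase. The blind forecast of -38.0 kcal/mol for the reaction energy in electronic energy between the separate, relaxed molecules of the two sides at ωB97M-V/def2-TZVP//B3LYP-D3(BJ)/def2-SVP in the gas phase came out 12.2 kcal/mol too high.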